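`CCOC(=O)/[CH:6]=[CH:7]\[CH2:4][O:9][C:8]#[N:2]>>CCOC(=O)[C@H:6]([CH:7]=[CH2:4])[N:2]=[C:8]=[O:9]`

`CC(C)O/[CH:6]=[CH:7]\[CH2:4][O:9][C:8]#[N:2]>>CC(C)O[C@@H:6]([CH:7]=[CH2:4])[N:2]=[C:8]=[O:9]`

The two reactions drawn here belong to one class: read from left to right, each is a [3,3]-sigmatropic rearrangement of an allylic cyanate or thiocyanate to an isocyanate or isothiocyanate.

What stays the same in the ethoxycarbonyl member and the isopropoxy member is the working part of the molecule: a three-carbon allyl chain, C6, C7 and C4, with its double bond between C6 and C7, and a cyanate on C4, linked through O9, with C8 on O9 and N2 triple-bonded to C8. Counting from C6 along the chain and out to N2 gives six atoms, and these six form the ring of the reacting atoms. The new bond N2-C6 forms and the old bond O9-C4 breaks. In the same step C7-C6 drops to a single bond, C4-C7 rises to a double bond and C8-O9 rises to a double bond, while N2-C8 goes from a triple bond to a double bond. The one thing changed is the group on C6, the alkene carbon that takes up the nitrogen, so the group sits directly on an atom that gains a bond. In the ethoxycarbonyl member C6 carries an ester group, attached through its carbonyl carbon; in the isopropoxy member C6 carries the oxygen of an isopropyl ether. Each product is an isocyanate, with N2, C8 and O9 joined by two double bonds, and C6 now holds that nitrogen, a hydrogen, its own group and a vinyl group made of C7 and C4.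

Either member's barrier starts from the reactant at its lowest located minimum; a gap is called only where it is larger than 1.0 kcal/mol; no structure is optimised anew for either level: the geometries are those of B3LYP-D3(BJ)/def2-SVP; all barriers here are electronic energies in the gas phase.

The ethoxycarbonyl member's barrier stands at 23.1 kcal/mol and the isopropoxy member's at 15.5 kcal/mol at M06-2X/def2-TZVP: the two lie 7.6 kcal/mol apart, and the isopropoxy member has the lower barrier.

At ωB97M-V/def2-TZVP the calculation gives 20.4 kcal/mol for the ethoxycarbonyl member and 13.1 kcal/mol for the isopropoxy member; between the two lies a gap of 7.3 kcal/mol, the isopropoxy member being the lower.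

Going from M06-2X/def2-TZVP to ωB97M-V/def2-TZVP, the barrier of the ethoxycarbonyl member moves by -2.7 kcal/mol, that of the isopropoxy member by -2.4 kcal/mol; the gap, the isopropoxy member's barrier less the ethoxycarbonyl member's, goes from -7.6 kcal/mol to -7.3 kcal/mol: a move of 0.3 kcal/mol.

Across 206 counted pairs of 148 reactions in this class, barriers move by 2.4 kcal/mol in the median, gaps by 0.2 kcal/mol, each taken without its sign; in eight of ten pairs the gap moves by 0.3 kcal/mol at most; counted over the 139 pairs whose gap is called at M06-2X/def2-TZVP: the same order at ωB97M-V/def2-TZVP in 134, the other order in none, too close to call in 5; this pair is among those counted.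

With a further pair of the class in view, the estimate of the gap at ωB97M-V/def2-TZVP is the gap at M06-2X/def2-TZVP, to within 0.3 kcal/mol in eight cases of ten; the barriers themselves move at least twice as far: 2.4 kcal/mol in the median against 0.2 kcal/mol; what is counted is how the change of level carries through a pair, not the error of either level.

With 0.3 kcal/mol, the move of this pair's gap lies within the 0.3 kcal/mol that eight of ten keep; the order of the two holds, with the isopropoxy member the lower at M06-2X/def2-TZVP as at ωB97M-V/def2-TZVP.

How often such an estimate holds was counted on some computed cases of the class; for further cases it may hold less often.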